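The first thought on seeing the structures is of a ring about to close: `C=C[C:2]#[N+:5][O-:9].COB(OC)[C:1]#[CH:3]>>C=C[c:2]1[n:5][o:9][c:1](B(OC)OC)[cH:3]1`. The step drawn here, read from left to right, is a 1,3-dipolar cycloaddition of a nitrile oxide to an alkyne. Partner A is `C=C[C:2]#[N+:5][O-:9]`, which bears C2, N5 and O9, and partner B is `[CH:3]#[C:1]B(OC)OC`, which bears C1 and C3. Partner A carries a vinyl group on C2; C2 is bonded to N5 and N5 to O9, with a formal positive charge on N5 and a formal negative charge on O9. Partner B is a terminal alkyne: C3 bears hydrogen, and C1 bears the boron atom with its two methoxy groups. Two bonds form, C2-C3 and O9-C1, and they close a five-membered ring of C2, N5, O9, C1 and C3. The vinyl group and the boron group end up as substituents on that ring.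

The forecaster reasoned that the boron group would lower the unoccupied orbital of the alkyne through the empty orbital on boron. The forecaster thought that the filled orbital of the dipole should then interact with it more readily. The forecaster assumed that the vinyl group on C2 would conjugate with the dipole and slightly stabilise the reactant. The forecaster judged that the two effects should roughly cancel, and that the barrier estimate should rest on that balance. For the lengths, the forecaster argued that the dipole carbon C2 should be the better electrophile, and mistook the terminal carbon C3 for the better nucleophile, though the π-accepting boron group makes C3 the electrophilic end of the alkyne. It reasoned that the boron group on C1 would make that end less willing to bond to oxygen. The forecaster concluded that C2-C3 should be the shorter of the two new bonds at the transition state, and that O9-C1 should be the longer one. For the position along the path, the forecaster reasoned that so strongly exothermic a ring closure should come early, with both new bonds still long.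

In the calculation, the reacting atoms of the saddle point form a ring of five atoms. The carbon end of this ring has C2-C3 measuring 2.15 Å at the transition state. The forecast of 2.20 Å for C2-C3 is 0.05 Å longer than the calculated value and counts as a hit. The oxygen end has O9-C1 measuring 2.53 Å. The forecast of 2.55 Å for O9-C1 is 0.02 Å longer than the calculated value and counts as a hit. The finished ring has C2-C3 measuring 1.43 Å at the product end of the path and O9-C1 measuring 1.36 Å.

How far the electrons have moved at the saddle point is the next question. Bond orders are Wiberg bond orders in the IAO basis and charges are IAO charges, at B3LYP-D3(BJ)/def2-SVP. The new links carry a bond order of 0.29 for C2-C3 at the transition state and a bond order of 0.15 for O9-C1. Inside the partners, the optimised structure shows a bond order of 1.44 for N5-O9, a bond order of 2.06 for C2-N5 and a bond order of 2.60 for C3-C1. C2-C3 stands at 24% of its change in bond order, and O9-C1 stands at 13% of its change in bond order. The two forming bonds have made 18% of their change in bond order on average. The blind forecast that the transition state would be early holds: the saddle point is early. Along the path the bonds change in one stage, and along the path C2-C3 changes before O9-C1.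

The energies remain. Unless something else is named, barriers are counted from the separated molecules and given in electronic energy, in the gas phase, at ωB97M-V/def2-TZVP//B3LYP-D3(BJ)/def2-SVP. For the whole step from reactants to ring, the calculation gives a -80.8 kcal/mol reaction energy in electronic energy between the separate, relaxed molecules of the two sides at ωB97M-V/def2-TZVP//B3LYP-D3(BJ)/def2-SVP in the gas phase. The climb can be split into what each partner pays to take its saddle-point shape and what the two regain from each other. The 15.7 kcal/mol of electronic energy to distort partner A, the 4.6 kcal/mol of electronic energy to distort partner B and the electronic interaction energy of -13.4 kcal/mol between them add up to the barrier of 6.9 kcal/mol in electronic energy above the separated molecules at B3LYP-D3(BJ)/def2-SVP in the gas phase. The reference figure for this step is a 12.3 kcal/mol barrier in electronic energy above the separated molecules at ωB97M-V/def2-TZVP//B3LYP-D3(BJ)/def2-SVP in the gas phase. The blind forecast of 13.0 kcal/mol for the barrier in electronic energy above the separated molecules at ωB97M-V/def2-TZVP//B3LYP-D3(BJ)/def2-SVP in the gas phase lies 0.7 kcal/mol over the calculated value and counts as a hit.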